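`C[C@@H:4]1[C:9](=O)[O:7][CH2:5][CH:6]=[C:2]1c1ccccc1>>C/[CH:4]=[C:2](\c1ccccc1)[CH:6]=[CH2:5].O=[C:9]=[O:7]`

`C[C@H:4]1[C:9](=O)[O:7][CH2:5][CH:6]=[C:2]1F>>C/[CH:4]=[C:2](\F)[CH:6]=[CH2:5].O=[C:9]=[O:7]`

One class holds both reactions shown: taken from left to right as drawn, either one is a retro-hetero-Diels-Alder loss of carbon dioxide from a 3,6-dihydro-2-pyranone to a diene.

One change separates the two: the phenyl member has a phenyl group where the fluoro member has a fluorine atom. Left-hand side, both members: one molecule, a six-membered ring holding one oxygen atom, one carbonyl group and one carbon-carbon double bond. Ring order: C9, the carbonyl carbon, then O7, the methylene carbon C5, C6, C2, and C4, which bears a methyl group and closes back onto C9. The ring double bond is C2-C6. Right-hand side, both members: two molecules. C9 and O7 are now in carbon dioxide, and C4, C2, C6 and C5 form the open chain of the diene, with C5 as its methylene end. Two bonds break: C4-C9 and C5-O7. C4-C2, C6-C5 and O7-C9 each rise to a double bond, and C2-C6 drops to a single bond. On each side the changed group sits directly on C2, an atom whose bonds change, bonded to C4 and C6.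

What is compared throughout is the reaction energy at B3LYP-D3(BJ)/def2-SVP in the gas phase; both reaction energies are defined alike: the difference between the separate, relaxed molecules of the two sides, with the left-hand side subtracted; reaction energies are ranked with their signs, the more negative being the lower, and not ranked at 1.0 kcal/mol or less apart; neither kind of energy has structures of its own: structures and harmonic frequencies are those of B3LYP-D3(BJ)/def2-SVP; the conditions behind a free energy are an ideal gas at 1 atm for each molecule, and 298.15 K; one molecule ends as two in both reactions: translation and rotation are gained at the cost of vibration, a gain of entropy that the free energy counts and the electronic energy does not.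

The phenyl member's reaction energy in electronic energy amounts to 2.0 kcal/mol, the fluoro member's to -1.5 kcal/mol, so that the fluoro member lies 3.5 kcal/mol lower.

In free energy the phenyl member shows a reaction energy of -13.0 kcal/mol, the fluoro member one of -15.8 kcal/mol, so that the fluoro member lies 2.8 kcal/mol lower.

The fluoro member's reaction energy less the phenyl member's equals the energy of an exchange on paper, in which the fluoro member's reaction runs forwards and the phenyl member's backwards.

As the kind of energy changes, the phenyl member's reaction energy shifts by -15.0 kcal/mol, the fluoro member's by -14.3 kcal/mol; that takes the difference from -3.5 kcal/mol to -2.8 kcal/mol: a change of 0.7 kcal/mol.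

For this class the count runs over 300 pairs, which draw on 247 reactions: this change of the kind of energy shifts a reaction energy by 14.4 kcal/mol and the difference within a pair by 0.5 kcal/mol, median sizes; in eight pairs out of ten the difference changes by at most 1.2 kcal/mol; a lower member can be named in electronic energy in 215 pairs: in free energy the same member is lower in 176, the other in 1, and the call is too close in 38; this pair is part of that count.

For one more pair from the class, the difference in free energy can be put equal to the one in electronic energy, a rule that is off by 1.2 kcal/mol or less eight times out of ten; in 176 of the 215 ranked pairs the lower member stays the same; for a single reaction energy the median shift is 14.4 kcal/mol, two times the difference's 0.5 kcal/mol or more; agreement between the two settings is counted; the accuracy of the harmonic treatment is a separate matter.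

This pair's own difference changes by 0.7 kcal/mol between the two settings, within the rule's 1.2 kcal/mol; the ranking is the same both times: the fluoro member lies lower in electronic energy and in free energy.

How often such an estimate holds was counted on some computed cases of the class; for further cases it may hold less often.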